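Here is the reaction as drawn: `O=C[C:4]([CH:1]=[CH2:8])=[CH2:5].Fc1c(F)c(F)c(C[CH:3]=[O:2])c(F)c1F>>O=C[C:4]1=[CH:1][CH2:8][O:2][C@H:3](Cc2c(F)c(F)c(F)c(F)c2F)[CH2:5]1`. In the first molecule, C5 is a bare methylene end, double-bonded to C4. C4 carries an aldehyde group and is joined to C1, and C1 is double-bonded to C8, the other methylene end. In the second molecule, C3 is an aldehyde carbon, double-bonded to O2, and it also carries a methylene link to a benzene ring with five fluorines on it.

The step drawn here, read from left to right, is a hetero-Diels-Alder reaction of a diene with a heterodienophile.

Reading across the arrow, C5-C3 forms and C8-O2 forms, so a six-membered ring with one oxygen in it closes. C4-C1 rises to a double bond, while C5-C4, C1-C8 and C3-O2 each drop to a single bond. The aldehyde group stays on C4, and the fluorinated arm ends up on C3, next to the ring oxygen.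

The saddle point of this step was optimised at B3LYP-D3(BJ)/def2-SVP, along with the minima on both sides. It is endo, and the reacting atoms form a ring of six atoms there. Every other level used here is a single point on those geometries. A barrier quoted to me is always a barrier at some level. How high is this one, then, and how far does the number differ from level to level?

What follows is electronic energy at B3LYP-D3(BJ)/def2-SVP in the gas phase, with each barrier counted from the separated molecules, wherever nothing else is named.

Now the shifts from the level of the geometry. In electronic energy in the gas phase, the change from B3LYP-D3(BJ)/def2-SVP to M06-2X/6-311+G(d,p)//B3LYP-D3(BJ)/def2-SVP raises the barrier, counted from the separated molecules, by 4.8 kcal/mol. The second single-point level comes next: in electronic energy in the gas phase, the change from B3LYP-D3(BJ)/def2-SVP to PBE0-D3(BJ)/def2-SVP//B3LYP-D3(BJ)/def2-SVP lowers the barrier, counted from the separated molecules, by 1.3 kcal/mol.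

Now the barriers themselves. With the saddle point and the minima on both sides kept as optimised at B3LYP-D3(BJ)/def2-SVP, the barrier in electronic energy above the separated molecules in the gas phase comes to 16.0 kcal/mol at B3LYP-D3(BJ)/def2-SVP, 20.8 kcal/mol at M06-2X/6-311+G(d,p) and 14.7 kcal/mol at PBE0-D3(BJ)/def2-SVP.

And the other end of the path: how much energy separates the two sides at these levels? The calculation arrives at a reaction energy of -32.5 kcal/mol at B3LYP-D3(BJ)/def2-SVP in the gas phase, in electronic energy, between the separate, relaxed molecules of the two sides. Next stands a reaction energy of -34.5 kcal/mol at M06-2X/6-311+G(d,p)//B3LYP-D3(BJ)/def2-SVP in the gas phase, in electronic energy, between the separate, relaxed molecules of the two sides. The remaining single point gives a reaction energy of -41.3 kcal/mol at PBE0-D3(BJ)/def2-SVP//B3LYP-D3(BJ)/def2-SVP in the gas phase, in electronic energy, between the separate, relaxed molecules of the two sides.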